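Two bonds have to be made in `C/[C:3](c1cccc(Cl)c1)=[S+:1]\[O-:6].FC(F)(F)[C:4]#[CH:9]>>C[C@:3]1(c2cccc(Cl)c2)[S:1][O:6][C:4](C(F)(F)F)=[CH:9]1`, namely C3-C9 and O6-C4, and none has to be broken outright. Start with the left-hand partner. C3 carries a methyl group and a phenyl ring with a chlorine on it, and it is doubly bonded to S1. S1 bears the formal positive charge, and O6, singly bonded to S1, bears the formal negative charge. In the other partner, C9 is the alkyne carbon with the hydrogen on it, and C4 is the alkyne carbon with the trifluoromethyl group. The step drawn here, read from left to right, is a 1,3-dipolar cycloaddition of a sulfine (a thiocarbonyl oxide) to an alkyne.

Reading the two sides of the drawing against each other gives the rest of the bookkeeping. C3-S1, drawn double on the left, drops to a single bond. C9-C4, a triple bond on the left, is drawn double on the right. The product is a five-membered ring with C3, S1, O6, C4 and C9 in that sequence around it, so sulfur and oxygen stay joined and both end up inside the ring. C3 ends up with four different substituents: the methyl group, the chlorophenyl ring, S1 and C9. The trifluoromethyl group stays on C4, next to O6, and the hydrogen stays on C9, next to C3.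

What the drawing leaves open is the height of the way there and where along it the highest point sits. For the numbers, energies are given in electronic energy at B3LYP-D3(BJ)/def2-SVP in the gas phase, unless something else is named, and a barrier is counted from the complex of the two partners. For the bonds, the bond orders are of Wiberg's kind, in the IAO basis.

The atoms to watch are C3 and C9 on one side, O6 and C4 on the other. 4% into the stretch of the path in which the bonds change, the electronic energy at B3LYP-D3(BJ)/def2-SVP in the gas phase stands at 8.8 kcal/mol above the complex of the two partners; C3-C9 is 2.62 Å long (bond order 0.06), O6-C4 is 2.45 Å long (0.07).

Where does the transition state lie? The transition state lies at 39% of the stretch of the path in which the bonds change. What do C3-C9 and O6-C4 look like at that point? 39% into the stretch of the path in which the bonds change, the electronic energy at B3LYP-D3(BJ)/def2-SVP in the gas phase stands at 16.5 kcal/mol above the complex of the two partners; C3-C9 is 2.25 Å long (bond order 0.32), O6-C4 is 2.08 Å long (0.31). How high is the barrier? The calculation gives a barrier of 16.5 kcal/mol in electronic energy above the complex of the two partners at B3LYP-D3(BJ)/def2-SVP in the gas phase, and alongside it stands a barrier of 23.1 kcal/mol in electronic energy above the complex of the two partners at ωB97M-V/def2-TZVP//B3LYP-D3(BJ)/def2-SVP in the gas phase. How far have the two forming bonds come at the transition state? The two forming bonds have made 30% of their change in bond order at the transition state, on average: by that measure (under 40% early, over 60% late) it is early; where it lies on the way, in per cent of the stretch, is another measure. The path has a single stage.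

The same two bonds, C3-C9 and O6-C4, are the ones to read again on the other side of the barrier. 99% into the stretch of the path in which the bonds change, the electronic energy at B3LYP-D3(BJ)/def2-SVP in the gas phase stands at 36.0 kcal/mol below the complex of the two partners; C3-C9 is 1.63 Å long (bond order 0.94), O6-C4 is 1.40 Å long (1.02). The point at 99% of that stretch is not the path's end: its energy stands 18.9 kcal/mol above the minimum at the product end of the path. The step as a whole has a -54.9 kcal/mol reaction energy in electronic energy between the minima at the two ends of the path at B3LYP-D3(BJ)/def2-SVP in the gas phase. A basis as small as def2-SVP describes oxidised sulfur poorly. This step's reaction energy is better taken from ωB97M-V/def2-TZVP, which on the same geometries gives -48.2 kcal/mol.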